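`COC(=O)[N-:4][N+:3](C)=[CH2:1].Cl[C:7]#[CH:9]>>COC(=O)[N:4]1[N:3](C)[CH2:1][C:7](Cl)=[CH:9]1`

`C[N+:3](=[CH2:1])[N-:4]C(=O)C(F)(F)F.Cl[C:7]#[CH:9]>>C[N:3]1[CH2:1][C:7](Cl)=[CH:9][N:4]1C(=O)C(F)(F)F`

Each of the two reactions drawn here, read from left to right, is a 1,3-dipolar cycloaddition of an azomethine imine to an alkyne.

One group differs: the carbonyl carbon on N4 carries a methoxy group in the methoxy member and a trifluoromethyl group in the trifluoromethyl member. The rest of the drawing is shared. Each azomethine imine is a chain of three atoms: C1 is a methylene end, double-bonded to N3; N3 has a formal plus charge and a methyl group; N4 has a formal minus charge and the carbonyl group. The partner in both members is the same alkyne, with chlorine on C7 and hydrogen on C9. Two bonds form in both members: C1-C7 and N4-C9. C1-N3 drops to a single bond and C7-C9 drops to a double bond; nothing breaks outright. The changed group sits on no atom of the new bonds but on an atom next to one: the carbonyl carbon lies between it and N4. Each product is a neutral five-membered ring. Its ring atoms run N4, N3, C1, C7, C9. N3 keeps its methyl group, C1 is a saturated methylene, C7 keeps the chlorine and C9 its hydrogen, with the double bond between them, and N4 keeps the carbonyl group with the changed group on it.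

A gap is called only where it is larger than 1.0 kcal/mol; the energies in both media rest on the geometries optimised in the gas phase; a barrier means, for both members, the height above the separated molecules; all barriers here are electronic energies from one level, B3LYP-D3(BJ)/def2-SVP.

In the gas phase one finds a barrier of 5.2 kcal/mol for the methoxy member and of 7.5 kcal/mol for the trifluoromethyl member, a gap of 2.3 kcal/mol with the methoxy member as the lower.

In a conductor-like polarizable continuum model of acetonitrile the barrier is 8.3 kcal/mol for the methoxy member and 11.3 kcal/mol for the trifluoromethyl member; between the two lies a gap of 3.0 kcal/mol, the methoxy member being the lower.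

Set against the gas phase, the conductor-like model of acetonitrile moves the methoxy member's barrier by +3.1 kcal/mol and the trifluoromethyl member's by +3.8 kcal/mol; taken as the trifluoromethyl member's barrier less the methoxy member's, the gap is +2.3 kcal/mol in the gas phase and +3.0 kcal/mol in the conductor-like model of acetonitrile, a move of 0.7 kcal/mol.

Across 57 counted pairs of 70 reactions in this class, 2.3 kcal/mol is the median size of a barrier's move and 0.5 kcal/mol that of a gap's; eight of ten gaps move by 0.9 kcal/mol or less; among the 42 pairs with a called gap in the gas phase the order is the same in the conductor-like model of acetonitrile for 36, the other way round for none and too close to call for 6; the count takes in this pair too.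

If a further pair of this class is in question, the estimate of the gap in the conductor-like model of acetonitrile is the gap in the gas phase, to within 0.9 kcal/mol in eight cases of ten; the barriers themselves move at least twice as far: 2.3 kcal/mol in the median against 0.5 kcal/mol; these numbers leave aside how near the continuum model comes to the truth.

Worked on this pair: a move of 0.7 kcal/mol, within the allowance of 0.9 kcal/mol; the order of the two holds, with the methoxy member the lower in the gas phase as in the conductor-like model of acetonitrile.

How often such an estimate holds was counted on some computed cases of the class; for further cases it may hold less often.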